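`C=C(Cc1ccccc1)/[CH:4]=[CH:1]\[CH:5]=[CH:8]/[CH3:6]>>C=C(Cc1ccccc1)[CH2:4]/[CH:1]=[CH:5]\[CH:8]=[CH2:6]`

`C=C(c1ccc(C(F)(F)F)cc1)/[CH:4]=[CH:1]\[CH:5]=[CH:8]/[CH3:6]>>C=C(c1ccc(C(F)(F)F)cc1)[CH2:4]/[CH:1]=[CH:5]\[CH:8]=[CH2:6]`

Taken from left to right as drawn, the one reaction is a [1,5]-sigmatropic hydrogen shift and so is the other.

One group separates the two structures: a benzyl group in the benzyl member, a 4-(trifluoromethyl)phenyl group in the 4-(trifluoromethyl)phenyl member. The atom labels serve both reactions, and what happens at the named atoms is told once for the pair. On the left-hand side of each reaction stands an open-chain triene. Its terminal methylene is bonded to an unlabelled carbon, which bears the changed group and is joined to C4, and the chain ends at C6, a methyl carbon that carries H6. On the right-hand side stands an isomer, also an open chain: C4 is now a methylene carbon, and the chain ends in a conjugated diene running from C1 to C6, with C6 as a terminal methylene. The right-hand side has the H6-C4 bond, and H6-C6 is gone. C5-C1 rises to a double bond, and so does C6-C8. C1-C4 drops to a single bond, and so does C8-C5. On both sides the changed group stands on the unlabelled carbon, next to C4. In the benzyl member a methylene links the phenyl ring to that carbon. In the 4-(trifluoromethyl)phenyl member the ring is bonded to that carbon directly, with the trifluoromethyl group para to the link.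

One definition serves both members: right-hand side less left-hand side, taken between the reactant and the product, each at its lowest located minimum; the four reaction energies are computed at B3LYP-D3(BJ)/def2-SVP for the gas phase; reactants and products keep the structures optimised at B3LYP-D3(BJ)/def2-SVP, where their harmonic frequencies are computed as well; lower means more negative or less positive, and a lower member is named only where the two differ by more than 1.0 kcal/mol; free energy is meant at 298.15 K, with each molecule as an ideal gas at 1 atm. In electronic energy the reaction energy of the benzyl member is 3.6 kcal/mol and that of the 4-(trifluoromethyl)phenyl member 4.6 kcal/mol; the two differ by 1.0 kcal/mol: too close to call. In free energy the benzyl member shows a reaction energy of 3.4 kcal/mol, the 4-(trifluoromethyl)phenyl member one of 4.9 kcal/mol, so that the benzyl member lies 1.5 kcal/mol lower. Subtracting the benzyl member's reaction energy from the 4-(trifluoromethyl)phenyl member's gives the energy of a formal exchange: the 4-(trifluoromethyl)phenyl member's reaction forwards, the benzyl member's backwards. Between electronic energy and free energy the shifts in reaction energy are -0.2 kcal/mol for the benzyl member, +0.3 kcal/mol for the 4-(trifluoromethyl)phenyl member; the difference reads +1.0 kcal/mol in electronic energy and +1.5 kcal/mol in free energy and so changes by 0.5 kcal/mol. In this class, where 146 pairs of 105 reactions are counted, the median shift of a reaction energy is 0.4 kcal/mol in size, the median change of a difference 0.4 kcal/mol; eight in ten differences change by 0.8 kcal/mol or less; ranking is possible in electronic energy for 81 pairs: in free energy the ranking comes out the same in 66, opposite in none, too close to call in 15; this pair was itself counted. For a pair of the class that was not counted, estimate the difference in free energy by the one in electronic energy; eight times out of ten the two lie within 0.8 kcal/mol; the lower member stays the lower in 66 of 81 pairs that can be ranked; here the difference is no steadier than a single reaction energy, whose median shift is 0.4 kcal/mol against 0.4 kcal/mol; the counts compare one setting with the other and give no verdict on the harmonic treatment. This pair: a change of 0.5 kcal/mol in the difference, within the 0.8 kcal/mol that covers eight pairs in ten; in electronic energy no lower member can be named, while in free energy the benzyl member lies lower.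

How often such an estimate holds was counted on some computed cases of the class; for further cases it may hold less often.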